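`C[N:7]=[N+:1]=[N-:9].CC(C)O[CH:2]=[C:6](C)C>>CC(C)O[C@@H:2]1[N:9]=[N:1][N:7](C)[C:6]1(C)C`

`C[N:7]=[N+:1]=[N-:9].C[C:6](C)=[CH:2]C1OCCO1>>C[N:7]1[N:1]=[N:9][C@H:2](C2OCCO2)[C:6]1(C)C`

Each of the two reactions drawn here, read from left to right, is a 1,3-dipolar cycloaddition of an azide to an alkene.

Single change between the two drawings: the group on C2, an isopropoxy group in the isopropoxy member and a 1,3-dioxolan-2-yl ring in the 1,3-dioxolan-2-yl member. The azide is methyl azide in both: methyl on N7, N1 in the middle, N9 at the end of the chain. The alkene has its double bond between C6 and C2. C6 carries two methyl groups, and C2 carries one hydrogen and the group that varies. In the isopropoxy member, that group is bonded to C2 through its oxygen, which also carries an isopropyl group. In the 1,3-dioxolan-2-yl member, it is bonded through a ring carbon that sits between the two oxygens of a five-membered ring. Either way, the group stands directly on C2, an atom that picks up a new bond. Bond changes, same for both: N7-C6 forms and N9-C2 forms; C6-C2 drops to a single bond and N7-N1 drops to a single bond. As drawn, no bond breaks. Each product is a five-membered ring of C2, N9, N1, N7 and C6, with the methyl group still on N7, both methyl groups still on C6 and the varied group still on C2.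

Both members' barriers are counted from the separated molecules; both levels use one set of geometries, optimised at B3LYP-D3(BJ)/def2-SVP; every barrier below is an electronic energy in the gas phase; gaps of 1.0 kcal/mol or less are left uncalled.

At M06-2X/def2-TZVP the calculation gives 25.2 kcal/mol for the isopropoxy member and 21.1 kcal/mol for the 1,3-dioxolan-2-yl member; the gap is 4.1 kcal/mol, and the lower barrier is the 1,3-dioxolan-2-yl member's.

The isopropoxy member's barrier stands at 22.4 kcal/mol and the 1,3-dioxolan-2-yl member's at 18.1 kcal/mol at ωB97M-V/def2-TZVP: the 1,3-dioxolan-2-yl member has the lower barrier, by 4.3 kcal/mol.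

With the change of level the isopropoxy member's barrier moves by -2.8 kcal/mol and the 1,3-dioxolan-2-yl member's by -3.0 kcal/mol; the gap between the two, counted as the 1,3-dioxolan-2-yl member's barrier less the isopropoxy member's, changes from -4.1 kcal/mol to -4.3 kcal/mol, by 0.2 kcal/mol.

Across 648 counted pairs of 640 reactions in this class, by size, the median move is 2.3 kcal/mol for a barrier and 0.2 kcal/mol for a gap, and eight gaps of ten move by 0.4 kcal/mol or less; counted over the 374 pairs whose gap is called at M06-2X/def2-TZVP: the same order at ωB97M-V/def2-TZVP in 353, the other order in none, too close to call in 21; this pair is one of those counted.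

When a further pair of the class is taken up, what the gap is at M06-2X/def2-TZVP serves as the estimate at ωB97M-V/def2-TZVP, and eight of ten stay within 0.4 kcal/mol of that; the barriers themselves move at least twice as far: 2.3 kcal/mol in the median against 0.2 kcal/mol; none of these numbers says how accurate either level is.

Here the gap moves by 0.2 kcal/mol, which is within the allowance of 0.4 kcal/mol; the pair's order holds: the 1,3-dioxolan-2-yl member has the lower barrier at M06-2X/def2-TZVP and at ωB97M-V/def2-TZVP.

How often such an estimate holds was counted on some computed cases of the class; for further cases it may hold less often.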